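`CC/[C:1](C)=[S+:7]/[O-:6].FC(F)(F)[C:5]#[C:2]C(F)(F)F`

On the sulfur partner, C1 carries a methyl group and an ethyl group and is double-bonded to S7, and S7 in turn holds O6. As drawn, S7 has a formal plus charge and O6 a formal minus charge. On the alkyne, C5 and C2 are joined by a triple bond, and each of these two carbons carries a trifluoromethyl group. The alkyne is the same at both ends, so neither carbon is set apart from the other as drawn. The reaction on the page is `CC/[C:1](C)=[S+:7]/[O-:6].FC(F)(F)[C:5]#[C:2]C(F)(F)F>>CC[C@@:1]1(C)[S:7][O:6][C:2](C(F)(F)F)=[C:5]1C(F)(F)F`.

Read from left to right, that drawing asks for two new bonds. C1-C5 forms, joining the carbon of the sulfur partner to one alkyne carbon. O6-C2 forms, joining the oxygen to the other alkyne carbon. C1-S7 drops to a single bond, and C5-C2 drops to a double bond. The drawn product is a five-membered ring made of C1, S7, O6, C2 and C5, with a double bond between C2 and C5 and a trifluoromethyl group on each of those two carbons. The formal charges of the sulfur partner are gone from the product as drawn. C1 now holds four different groups, namely methyl, ethyl, S7 and C5, so it is a stereocentre. At the saddle point of this step, the reacting atoms form a ring of five atoms. For anyone planning this reaction, the practical question is plain: how high is the barrier?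

No structure was relaxed in a solvent: each number there rests on single points at the gas-phase geometries and is set against the gas phase; energies are electronic, at B3LYP-D3(BJ)/def2-SVP, the barrier counted from the complex of the two partners; 0.5 kcal/mol or less counts as about the same. The calculation gives this step a barrier of 14.2 kcal/mol in the gas phase. In the conductor-like model acetonitrile raises the barrier by 0.3 kcal/mol and toluene raises it by 0.1 kcal/mol: both count as about the same as in the gas phase. In SMD acetonitrile lowers the barrier by 0.1 kcal/mol and toluene leaves it unchanged to the tenth of a kcal/mol: both count as about the same as in the gas phase. For each solvent the two continuum models, the conductor-like one and SMD, give barriers within 0.5 kcal/mol of each other. Charges are IAO charges. The labelled atoms are C1, S7 and O6 of the sulfur partner and C5 and C2 of the alkyne; at these atoms C1-C5 and O6-C2 form, C1-S7 drops to a single bond, and C5-C2 drops to a double bond. The labelled atoms bear 0.27 e less charge, whatever its sign, at the transition state than at the reactant end of the path. Of every 100 steps computed alike whose labelled atoms bear over 0.10 e less charge, signs aside, at the transition state, acetonitrile in the conductor-like model lowers the barrier in 31, leaves it about the same in 36 and raises it in 33: this step is one of the 36 with about the same barrier; in SMD acetonitrile leaves this step's barrier about the same.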